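How high is the barrier of this step, and how far does that number differ from one level of theory to another?

Let us start with the drawing, `C/[N:9]=[CH:1]/[CH:6]=[C:3](/Cl)[CH3:2]>>C[NH:9]/[CH:1]=[CH:6]\[C:3](Cl)=[CH2:2]`. On the left, H2 is bonded to C2, a methyl carbon attached to C3. The chlorine stands on C3 as well. From C3 the chain runs through C6 to C1, and C1 carries a double bond to N9, which bears a methyl group of its own. On the right, the former H2 is bonded to N9, and C2 has become a methylene end on C3.

As drawn, from left to right, this step is a [1,5] sigmatropic shift of hydrogen from a methyl group, cis to the imine carbon and facing the lone pair of nitrogen, to the nitrogen of a 1-azadiene, giving a dienamine.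

Now read the bonds off both sides. H2-N9 forms and H2-C2 breaks. C2-C3 rises to a double bond, C3-C6 drops to a single bond, C6-C1 rises to a double bond, and C1-N9 drops to a single bond.

The saddle point and the minima on both sides were optimised at B3LYP-D3(BJ)/def2-SVP, and every other level is a single point on those geometries. That leaves two open questions. What does each level give for this saddle point? And how far does each value lie from the value at the level of the geometry?

Energies are given in electronic energy at B3LYP-D3(BJ)/def2-SVP in the gas phase and a barrier is counted from the reactant at its lowest located minimum, unless something else is named. For the step as drawn, the calculation gives a barrier of 25.1 kcal/mol in electronic energy above the reactant at its lowest located minimum at B3LYP-D3(BJ)/def2-SVP in the gas phase. Keep the functional and basis set, leave out the dispersion term, and single points on those geometries yield a barrier of 25.7 kcal/mol in electronic energy above the reactant at its lowest located minimum at B3LYP/def2-SVP//B3LYP-D3(BJ)/def2-SVP in the gas phase. With the dispersion term back, a change of basis set brings a barrier of 28.4 kcal/mol in electronic energy above the reactant at its lowest located minimum at B3LYP-D3(BJ)/6-31G(d)//B3LYP-D3(BJ)/def2-SVP in the gas phase. A further basis set brings a barrier of 26.3 kcal/mol in electronic energy above the reactant at its lowest located minimum at B3LYP-D3(BJ)/def2-TZVP//B3LYP-D3(BJ)/def2-SVP in the gas phase. A second functional shows a barrier of 23.2 kcal/mol in electronic energy above the reactant at its lowest located minimum at PBE0-D3(BJ)/def2-SVP//B3LYP-D3(BJ)/def2-SVP in the gas phase. A third functional, with a basis set of its own, shows a barrier of 27.5 kcal/mol in electronic energy above the reactant at its lowest located minimum at ωB97X-D/6-311+G(d,p)//B3LYP-D3(BJ)/def2-SVP in the gas phase.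

Now for the two ends of the step. The calculation has a reaction energy of 1.7 kcal/mol in electronic energy between the reactant and the product, each at its lowest located minimum at B3LYP-D3(BJ)/def2-SVP in the gas phase. Single points on the same geometries with the dispersion term left out have a reaction energy of 2.1 kcal/mol in electronic energy between the reactant and the product, each at its lowest located minimum at B3LYP/def2-SVP//B3LYP-D3(BJ)/def2-SVP in the gas phase. The two changes of basis set bring a reaction energy of 6.8 kcal/mol in electronic energy between the reactant and the product, each at its lowest located minimum at B3LYP-D3(BJ)/6-31G(d)//B3LYP-D3(BJ)/def2-SVP in the gas phase. Next comes a reaction energy of 2.4 kcal/mol in electronic energy between the reactant and the product, each at its lowest located minimum at B3LYP-D3(BJ)/def2-TZVP//B3LYP-D3(BJ)/def2-SVP in the gas phase. The second functional shows a reaction energy of 1.3 kcal/mol in electronic energy between the reactant and the product, each at its lowest located minimum at PBE0-D3(BJ)/def2-SVP//B3LYP-D3(BJ)/def2-SVP in the gas phase. The third shows a reaction energy of 3.5 kcal/mol in electronic energy between the reactant and the product, each at its lowest located minimum at ωB97X-D/6-311+G(d,p)//B3LYP-D3(BJ)/def2-SVP in the gas phase.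

Now set each barrier against the level of the geometry, in the same sequence. With the dispersion term left out, from B3LYP-D3(BJ)/def2-SVP to B3LYP/def2-SVP//B3LYP-D3(BJ)/def2-SVP the barrier, counted from the reactant at its lowest located minimum, moves by 0.6 kcal/mol: the two values count as about the same; both barriers are in electronic energy in the gas phase. Among the basis sets, from B3LYP-D3(BJ)/def2-SVP to B3LYP-D3(BJ)/6-31G(d)//B3LYP-D3(BJ)/def2-SVP the barrier, counted from the reactant at its lowest located minimum, rises by 3.3 kcal/mol; both barriers are in electronic energy in the gas phase. The other basis set has a shift of its own: from B3LYP-D3(BJ)/def2-SVP to B3LYP-D3(BJ)/def2-TZVP//B3LYP-D3(BJ)/def2-SVP the barrier, counted from the reactant at its lowest located minimum, rises by 1.2 kcal/mol; both barriers are in electronic energy in the gas phase. Turning to the second functional, from B3LYP-D3(BJ)/def2-SVP to PBE0-D3(BJ)/def2-SVP//B3LYP-D3(BJ)/def2-SVP the barrier, counted from the reactant at its lowest located minimum, falls by 1.9 kcal/mol; both barriers are in electronic energy in the gas phase. Last comes the third functional: from B3LYP-D3(BJ)/def2-SVP to ωB97X-D/6-311+G(d,p)//B3LYP-D3(BJ)/def2-SVP the barrier, counted from the reactant at its lowest located minimum, rises by 2.4 kcal/mol; both barriers are in electronic energy in the gas phase.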